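`CCO[CH2:4][C:6][N:7](C)C`

Make H4-C6, break H4-C4: those are the two bond changes to draw for `CCO[CH2:4][C:6][N:7](C)C>>CCO/[CH:4]=[CH:6]\[N:7](C)C`. The step drawn here, read from left to right, is a 1,2-shift of hydrogen in a singlet carbene. The left side is a carbene: C6 has only two neighbours, C4 and N7, and carries no hydrogen. N7 bears two methyl groups. C4 is a methylene carbon, holding H4, a second hydrogen and the oxygen of an ethoxy group. The right side is an alkene with C4 and C6 as its two carbons: C4 holds the ethoxy oxygen and one hydrogen, and C6 holds N7 and the former H4. H4 passes from C4 to C6, and C4-C6 rises to a double bond. As drawn, the ethoxy group and the dimethylamino group stand on the same side of that double bond. Each reaction energy is taken between the reactant and the product, each at its lowest located minimum; one set of geometries, optimised at B3LYP-D3(BJ)/def2-SVP, serves both levels; the energies are electronic, in the gas phase. The reaction energy of this step is -32.8 kcal/mol at B3LYP-D3(BJ)/def2-SVP, -31.0 kcal/mol at B3LYP-D3(BJ)/def2-TZVP: the reaction energy shifts by +1.8 kcal/mol. In this class, with 117 steps counted, the shift has a median of +1.5 kcal/mol, eight of ten from +0.7 kcal/mol to +2.2 kcal/mol; this step, one of those counted, lies inside that span. Given a further step of the class, add 1.5 kcal/mol to the value at B3LYP-D3(BJ)/def2-SVP, and the result estimates its reaction energy at B3LYP-D3(BJ)/def2-TZVP, give or take 0.8 kcal/mol, as far as that span reaches from the median; what the margin covers is the shift's spread among the counted steps, not the error of either level. On this step: -32.8 kcal/mol plus 1.5 kcal/mol gives -31.3 kcal/mol; the value computed at B3LYP-D3(BJ)/def2-TZVP is -31.0 kcal/mol, 0.3 kcal/mol away, inside the margin.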